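In `CN(C)[C:9]([S:3][CH2:8][CH:1]=[CH2:5])=[CH2:7]>>CN(C)[C:9](=[S:3])[CH2:7][CH2:5][CH:1]=[CH2:8]`, the bond C7-C5 has to be made and the bond S3-C8 has to be broken: what do the structures say of this step, and how high is its barrier?

The step drawn here, read from left to right, is a Claisen-type [3,3]-sigmatropic rearrangement of an allyl vinyl or allyl aryl ether, sulfide or amine.

The reactant `[CH2:5]=[CH:1][CH2:8][S:3][C:9](=[CH2:7])N(C)C` is a sulfide in which S3 carries two carbon groups. On one side stands the allyl group: the methylene carbon C8 is bonded to S3 and to the methine carbon C1, and C1 is double-bonded to the terminal methylene carbon C5. On the other side stands C9, a vinyl carbon that bears the dimethylamino group through its nitrogen and is double-bonded to the terminal methylene carbon C7. The reacting atoms run C7, C9, S3, C8, C1, C5 as drawn, with the two atoms to be joined at the ends of that line. The dimethylamino group on C9 is the one substituent on these atoms; C7, C8 and C5 each bear two hydrogens and C1 bears one. At the saddle point the reacting atoms form a ring of six atoms, a chair.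

C7-C5 is the new carbon-carbon bond, and it joins the two methylene ends. S3-C8 breaks. C9-S3 rises to a double bond, and C7-C9 drops to a single bond. C8-C1 rises to a double bond, and C1-C5 drops to a single bond. The product `[CH2:8]=[CH:1][CH2:5][CH2:7][C:9](=[S:3])N(C)C` is a thioamide: C9 now bears a double bond to S3, and C8 is the methylene end of a new terminal double bond.

On geometries from B3LYP-D3(BJ)/def2-SVP throughout: electronic energies in the gas phase, with barriers from the reactant at its lowest located minimum. +1.2 kcal/mol: by so much this step's barrier moves from B3LYP-D3(BJ)/def2-SVP, 17.4 kcal/mol, to B3LYP-D3(BJ)/def2-TZVP, 18.6 kcal/mol. The 2,091 steps of its class computed alike show -1.3 kcal/mol in the median for that change, eight of ten between -2.2 kcal/mol and -0.1 kcal/mol: this step lies over the upper end of that span. Add the class's median to a barrier at B3LYP-D3(BJ)/def2-SVP: in eight of ten or more of these steps the sum lay within 1.2 kcal/mol of the barrier at B3LYP-D3(BJ)/def2-TZVP; on a next step of the class allow for as much. For this step the sum did not come within the allowance: 16.1 kcal/mol, 2.5 kcal/mol from its barrier at B3LYP-D3(BJ)/def2-TZVP.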